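Put this step on the board with me: `[O-:6][C@@]([C@@H](N)[C@H]1O[C@@H](n2ccc(=O)[nH]c2=O)[C@@H]([C@@H]1O)O)([NH2+:7]CCC)OCC(F)(F)F.[O:2]=[c:8]1[nH:10]cccc1>>O([C@@]([C@H]([C@H]1O[C@@H](n2c(=O)[nH]c(cc2)=O)[C@@H]([C@@H]1O)O)N)([OH:6])[NH:7]CCC)CC(F)(F)F.[c:8]1(cccc[n:10]1)[OH:2]`.

The forecaster's first thought on seeing these structures was that a charge-separated adduct should be very high in energy in the gas phase. The change drawn is a proton relay by way of 2-pyridone that turns a zwitterionic tetrahedral adduct into the neutral one.

What do you see on the left? In the substrate, `[C@@H]1([C@@H]([C@@H]([C@H](O1)[C@H](N)[C@@]([NH2+:7]CCC)([O-:6])OCC(F)(F)F)O)O)n1ccc(=O)[nH]c1=O`, N7 bears H7 and a formal positive charge, and O6 bears a formal negative charge. N7 and O6 sit on one carbon, which also carries the trifluoroethoxy group and a carbon with an amino group. In the pyridone, `c1cc[nH:10][c:8](=[O:2])c1`, the ring has six atoms, N10 bears H10, and C8 bears O2.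

And on the right? The products are `C(C(F)(F)F)O[C@@]([OH:6])([NH:7]CCC)[C@@H](N)[C@H]1O[C@H]([C@@H]([C@@H]1O)O)n1ccc([nH]c1=O)=O` and `[n:10]1cccc[c:8]1[OH:2]`, with the former H10 on O6 and the former H7 on O2. Which bonds must change? O6-H10 and H7-O2 form, while N7-H7 and N10-H10 break. Two bonds form and two break.

What can you say about the barrier from the structures alone? The forecaster reasoned that the alkoxide should be strongly basic. It argued that the neighbouring ammonium and the trifluoroethoxy group should give that oxygen only some relief. It reasoned that neutralising the two charges should release a lot of energy. The forecaster thought that only a residual electronic barrier should remain. It argued that zero-point and thermal corrections should shrink that barrier further because the stretching modes of the moving protons would be lost at the saddle point.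

What should the saddle point look like? The forecaster judged that the alkoxide would be the strongest driving force. It concluded that H10 should sit near the middle between N10 and O6. The forecaster expected the N10-H10 bond to be clearly stretched. It expected the forming O6-H10 bond to be of similar length but slightly longer. It reasoned that a very exothermic step should have an early transition state.

Now, what does the calculation make of all this?

A neural network potential named OrbMol v2 yielded coordinates and energies. The scale is gas-phase free energy (Grimme's treatment of low modes, 298 K, 1 atm), from the path's first minimum; in that minimum the molecules form a single complex.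

How high is the climb? The calculation arrives at a 1.7 kcal/mol barrier. The blind forecast of 2.5 kcal/mol for the barrier ended up 0.8 kcal/mol too high. Only one starting arrangement and conformer of the partners was followed.

Next, look at the atoms themselves, and take H7 before you come to H10. What happens on the nitrogen of the substrate? The reactants have N7-H7 of length 1.05 Å at the reactant end of the path, and the saddle point has an N7-H7 separation of 1.11 Å at the saddle. And where H7 arrives on the pyridone's oxygen? The transition state shows an H7-O2 length of 1.45 Å in the transition structure, and the product has H7-O2 at 1.00 Å at the end of the path.

Lengths are one measure, and bond orders are another. Bond orders are Wiberg's, by GFN2-xTB. For H7 the saddle point has a bond order of 0.67 for N7-H7 at the saddle and a bond order of 0.22 for H7-O2. The link between the ring carbon and its oxygen in that same structure comes to a bond order of 1.38 for O2-C8. Around H10 the computed structure has a bond order of 0.35 for N10-H10 and a bond order of 0.51 for O6-H10.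

That leaves the two lengths around H10. Where does it stand relative to the ring nitrogen? The reactants have N10-H10 at 1.05 Å at the path's start, and the saddle point has N10-H10 measuring 1.36 Å at the transition state. The forecast of 1.22 Å for N10-H10 lay 0.14 Å too short.

And relative to the oxygen of the substrate? The product has O6-H10 at 0.99 Å at the path's end, and the transition state shows O6-H10 measuring 1.15 Å at the saddle point. The guess of 1.29 Å for O6-H10 ended up 0.14 Å too long. The potential approximates ωB97M-V in def2-TZVPD. The energy of the saddle point was lowered by three tenths of a kcal/mol, to match DFT on like steps.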